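The bonds to make and break come first, and I read them off the drawing: `CN1CCN(C(=O)c2ccc(Nc3nc(N[C@H]4CCCN(C(=O)[CH:4]=[CH2:9])C4)c4nc[nH]c4n3)cc2)CC1.F[C:2](F)F>>CN1CCN(C(=O)c2ccc(Nc3nc(N[C@H]4CCCN(C(=O)[CH:4][CH2:9][C:2](F)(F)F)C4)c4nc[nH]c4n3)cc2)CC1`. C9-C2 forms. Nothing on the drawing breaks. C9-C4 drops to a single bond. C9 is the methylene carbon of the alkene in the substrate. C4 is its other alkene carbon, and C4 is bonded to the carbonyl carbon. C2 is the radical carbon of the trifluoromethyl radical, and it carries three fluorines. In the product, the open valence is on C4. Everything outside these atoms is drawn the same on both sides. OrbMol v2, a neural network potential, gave the structures and energies.

This is an addition of a carbon radical to the methylene end of an alkene that bears a carbonyl group.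

I have three questions. How high is the saddle point? In which kind of energy do I state that height? From which zero do I count it?

I fix my convention now: numbers mean electronic energy, gas phase, with barriers from the separated molecules, unless said otherwise.

I commit to the plain figure: the step has a 0.6 kcal/mol barrier, in electronic energy, above the separated molecules. Only one starting conformer was followed. A fit to DFT on like steps has the separated reactants raised by four tenths of a kcal/mol.

Now I change the kind of energy. Low modes after Grimme means this: each vibration's entropy lies between that of a harmonic oscillator and that of a free rotor, the softer the vibration the closer to the rotor, while zero-point energy and enthalpy stay harmonic. Going from electronic energy to free energy (Grimme, 1 atm) raises the barrier, counted from the separated molecules, by 12.6 kcal/mol. I write the step down with a 13.2 kcal/mol barrier, in free energy (Grimme, 1 atm), above the separated molecules.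

Next I change the standard state. Going from electronic energy to free energy (Grimme, 1 M) raises the barrier, counted from the separated molecules, by 10.7 kcal/mol. The step then has an 11.3 kcal/mol barrier, in free energy (Grimme, 1 M), above the separated molecules.

Now the zero. Two partners give me two places to count from, and I take each in turn. Counted from the complex of the two partners the barrier in electronic energy is 3.0 kcal/mol higher than counted from the separated molecules. The step carries a 3.6 kcal/mol barrier, in electronic energy, above the complex of the two partners. I turn to free energy once more, and the same saddle point carries a 4.6 kcal/mol barrier, in free energy (Grimme, 1 atm), above the complex of the two partners.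

Now the product: C2 is bonded to C9, and C4 carries the open valence. The step has a reaction energy of -38.0 kcal/mol, in electronic energy, between the minima at the two ends of the path. The potential's model is ωB97M-V/def2-TZVPD.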